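`F/[CH:3]=[CH:4]/[CH:8]=[CH2:5].COC(=O)[C:2](Br)=[CH2:6]`

Six reacting atoms, C2, C3, C4, C8, C5 and C6, form the ring in which the bonds change at the saddle point of this step: `F/[CH:3]=[CH:4]/[CH:8]=[CH2:5].COC(=O)[C:2](Br)=[CH2:6]>>COC(=O)[C@:2]1(Br)[C@@H:3](F)[CH:4]=[CH:8][CH2:5][CH2:6]1`. The step drawn here, read from left to right, is a Diels-Alder reaction.

The diene is an open chain of four carbons, with double bonds between C3 and C4 and between C8 and C5, and a single bond between C4 and C8. Fluorine stands on C3, which also bears one hydrogen, and C5 is a methylene end. The dienophile has C6-C2 as its reacting double bond: C6 is a methylene end, and C2 carries a bromine and a methoxycarbonyl group. Two bonds form: C5-C6 joins the two methylene ends, and C3-C2 joins the two substituted carbons. C4-C3, C5-C8 and C6-C2 each drop to a single bond, and C8-C4 rises to a double bond. The product holds a new six-membered carbon ring, in which the neighbouring atoms C2 and C3 are both stereocentres: C2 bears the bromine and the methoxycarbonyl group, and C3 bears the fluorine and one hydrogen. At the saddle point the arrangement is exo, with methoxycarbonyl as the reference group, and s-cis: the carbonyl group on C2 has its oxygen on the same side of its bond to C2 as the double bond C6-C2.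

Measured from the separated molecules, the two barriers share one level, B3LYP-D3(BJ)/def2-SVP, which also gave geometries and harmonic frequencies; each gas counts as ideal, 1 atm, 298.15 K; in this class two molecules meet at the saddle point. To reach a free energy of activation the electronic barrier is corrected for zero-point energy, for thermal enthalpy and, through minus the temperature times its change, for entropy. For this step the calculation gives 9.1 kcal/mol in electronic energy and 24.1 kcal/mol in free energy: its correction is +15.0 kcal/mol. At the saddle point the two partners travel and tumble as one body; the free motion that is lost shows in the entropy term, +13.9 kcal/mol by itself. Among 3,917 steps of this class the correction runs from +14.2 kcal/mol to +15.8 kcal/mol in four cases of five, with +15.0 kcal/mol as its median; the step told here lies inside that range. A margin of 0.8 kcal/mol around the electronic barrier plus 15.0 kcal/mol took in at least four in five of these steps: keep it for a further step. Checked on this step itself: 24.1 kcal/mol from the rule, 24.1 kcal/mol from the calculation, a distance of 0.0 kcal/mol, inside the margin. On the same geometries the more reliable ωB97M-V/def2-TZVP gives this step an electronic barrier of 16.4 kcal/mol.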